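Of the two bonds at the ends of this azide, which one moves first?

The step as drawn is `c1ccc(O/[CH:4]=[CH:3]\[CH2:7][N:1]=[N+:2]=[N-:9])cc1>>c1ccc(O[C@@H:4]([N:9]=[N+:2]=[N-:1])[CH:3]=[CH2:7])cc1`

The step drawn here, read from left to right, is a [3,3]-sigmatropic shift of an allylic azide (Winstein rearrangement).

Which bonds have to change? The drawing answers that. N9-C4 forms and N1-C7 breaks. In the same step, C3-C4 drops to a single bond and C7-C3 rises to a double bond. C4 carries the phenoxy oxygen and a hydrogen on the left and gains the azide on the right, while C7 starts as a methylene joined to N1 and ends as the bare terminus of a vinyl group. Two questions stay open: how far does each bond get by the saddle point, and what happens to the charge on the atoms that join?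

Start with the geometry. The optimised saddle point has N9-C4 at 2.23 Å and N1-C7 at 2.23 Å at the transition state. For scale, the breaking bond starts from an N1-C7 distance of 1.49 Å at the reactant end of the path, and the forming bond ends at an N9-C4 distance of 1.48 Å at the product end of the path.

Do matching distances mean matching progress? Charges are IAO charges and bond orders are Wiberg bond orders in the IAO basis, at B3LYP-D3(BJ)/def2-SVP. The saddle point carries a bond order of 0.27 for N9-C4 at the transition state and a bond order of 0.29 for N1-C7. N9-C4 has made 29% of its change in bond order, while N1-C7 has made 69% of its change in bond order. Along the path N1-C7 changes before N9-C4.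

What of the bonds between these two? The carbon chain has a bond order of 1.54 for C7-C3 at the transition state and a bond order of 1.36 for C3-C4. The azide nitrogens have a bond order of 1.89 for N9-N2 and a bond order of 1.94 for N2-N1.

Where between the two ends does this structure stand? In the calculation, the saddle point is central.

Does any intermediate interrupt the path? The path has a single stage.

Now the charges on the joining atoms. The reactant has N9 with a charge of -0.20 e at the reactant end of the path and C4 with a charge of 0.06 e. The saddle point has N9 with a charge of -0.37 e at the transition state and C4 with a charge of 0.16 e.

How high is the climb? Energies are given in electronic energy at ωB97M-V/def2-TZVP//B3LYP-D3(BJ)/def2-SVP in the gas phase and a barrier is counted from the minimum at the reactant end of the path, unless something else is named. The calculation places the saddle point at a 25.8 kcal/mol barrier above the minimum at the reactant end of the path, in electronic energy at ωB97M-V/def2-TZVP//B3LYP-D3(BJ)/def2-SVP in the gas phase.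

And where does the step end? The two minima are separated by a -1.0 kcal/mol reaction energy between the minima at the two ends of the path, in electronic energy at ωB97M-V/def2-TZVP//B3LYP-D3(BJ)/def2-SVP in the gas phase.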